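Look at the reactant, `[H]/N=[C:9](/C)[C:5](C)(CC)/[CH:6]=[N:3]/[H]`, and read off what sits where. C5 is a quaternary carbon: it carries a methyl group, an ethyl group, and two unsaturated carbons, C9 and C6. C9 is the carbon of an imine that also bears a methyl group. C6 bears a hydrogen and is doubly bonded to N3, which has a hydrogen of its own. Now look at the product, `[H]/N=[C:9](/C)[NH:3]/[CH:6]=[C:5](\C)CC`. What has moved? C9 has left C5 and sits on N3. So N3-C9 forms and C9-C5 breaks. Alongside, C5-C6 rises to a double bond and N3-C6 drops to a single bond. The reacting atoms N3, C6, C5 and C9 make a ring of four atoms at the transition state.

What would one say from the structures alone? The forecaster reasoned that C9 cannot bind both of its partners well in so tight a ring, so the climb should be costly. It reasoned that the old carbon-carbon bond would stretch ahead of everything else, helped by delocalisation growing over N3, C6 and C5. Only then, the forecaster thought, would the lone pair on N3 reach C9. The forecaster pictured a loosening phase and then a closing phase through one saddle, that is, a path in two stages. The forecaster argued that the breaking would cost more than the forming returns before the top, so the transition state should lie late. For the height the forecaster reasoned from the cleavage of an unactivated, alkyl-substituted carbon-carbon bond, but was mistaken to treat C9-C5 as unactivated: it joins an imine carbon to the α carbon of the other imine.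

Now follow the path itself. Two conventions to begin with: barriers are counted from the minimum at the reactant end of the path; unless something else is named they are given in electronic energy, in the gas phase, at B3LYP-D3(BJ)/def2-SVP. Also, bond orders are Wiberg bond orders in the IAO basis and charges are IAO charges.

Where does the top lie? In the calculation the transition state comes at 44% of the stretch of the path in which the bonds change. Step just past it and look at how C9 is placed between its two partners: at 49% of the stretch of the path in which the bonds change the electronic energy at B3LYP-D3(BJ)/def2-SVP in the gas phase is 58.0 kcal/mol above the minimum at the reactant end of the path, with N3-C9 at 1.58 Å (bond order 0.78), C9-C5 at 2.01 Å (0.43). Keep your eye on the same two distances and go to the product end of the stretch. There, at 99% of that stretch the energy is 21.3 kcal/mol, with N3-C9 at 1.43 Å (bond order 1.03), C9-C5 at 2.60 Å (0.03).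

What about the sequence of the two bonds? The calculation finds that N3-C9 is half changed at 39% of the stretch of the path in which the bonds change, and that C9-C5 is half changed at 46% of that stretch. On the sequence: the blind forecast that C9-C5 would change before N3-C9 along the path has the numbers leaning against it: they put N3-C9 ahead, though not by enough on every measure for a firm call. The forecast that the path would run in two stages does not hold: the path has a single stage. As for where the saddle sits, the forecast that the transition state would be late does not hold: judged by how far the bond changes have come, the transition state is central.

How high is the top? The path's own level gives a barrier of 59.1 kcal/mol in electronic energy above the minimum at the reactant end of the path at B3LYP-D3(BJ)/def2-SVP in the gas phase. A single-point energy on the same geometries yields a barrier of 62.6 kcal/mol in electronic energy above the minimum at the reactant end of the path at ωB97M-V/def2-TZVP//B3LYP-D3(BJ)/def2-SVP in the gas phase. Regarding the height, the blind forecast of 40.0 kcal/mol for the barrier in electronic energy above the minimum at the reactant end of the path at B3LYP-D3(BJ)/def2-SVP in the gas phase was 19.1 kcal/mol too low.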